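What sits at the reacting atoms of this step? You can read that off the drawing: `COC(=O)C[C:6](=[CH2:7])[CH2:3][N+:1](C)(C)[O-:4]>>COC(=O)C[C:6]([CH2:7][O:4][N:1](C)C)=[CH2:3]`. As drawn, from left to right, this step is a [2,3]-Meisenheimer rearrangement of an allylic amine oxide. Take the left side first, `[CH2:7]=[C:6](CC(=O)OC)[CH2:3][N+:1](C)(C)[O-:4]`. Which groups do you see at nitrogen? N1 bears a formal positive charge and carries two methyl groups, and the oxygen O4 bonded to it bears a formal negative charge. C3 is a methylene group that links N1 to C6. C6 is an alkene carbon, double-bonded to the methylene end C7, and it also carries a methylene group leading to a methyl ester. That ester group stands next to C6 and is attached to none of the atoms C3, C7, N1 or O4.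

Now turn to the right side, `[CH2:3]=[C:6]([CH2:7][O:4][N:1](C)C)CC(=O)OC`. What is new there? C7-O4 forms, and O4 now links N1 to the carbon C7. Which bond is gone? C3-N1 breaks, and nitrogen has lost its link to C3. In the same step, C6-C3 rises to a double bond and C7-C6 drops to a single bond. And the formal charges? On the right side neither N1 nor O4 bears one, and the product is drawn as a neutral molecule with no separated charges.

In this class one molecule becomes another; geometries, harmonic frequencies and energies are all computed at B3LYP-D3(BJ)/def2-SVP in the gas phase; both reaction energies are taken between the reactant and the product, each at its lowest located minimum, the reactant side's energy being taken off the product side's. The electronic reaction energy of this step, -14.8 kcal/mol, becomes -15.0 kcal/mol with zero-point energy: the correction amounts to -0.2 kcal/mol. Every vibration keeps some energy even at absolute zero, its zero-point energy, and the correction is the change of that energy; no molecule is gained or lost here, so the correction reflects stiffer or softer vibrations, not more or fewer of them. For the 17,607 computed steps of whatever class in which one molecule becomes another, the largest with 26 non-hydrogen atoms, the median of the corrections is 0.0 kcal/mol and four in five fall between -0.9 kcal/mol and +1.9 kcal/mol; for any such step of a class not counted here the rule by the count of molecules lets the electronic reaction energy stand as the estimate; margin 1.9 kcal/mol. Within the class, over 91 counted steps, the correction has its median at -0.6 kcal/mol; -1.0 kcal/mol to -0.1 kcal/mol holds four of five; the step told here stands inside that range. The reaction energy with zero-point energy of a further step of this class is estimated as its electronic reaction energy less 0.6 kcal/mol, the margin being 0.5 kcal/mol (how far that range reaches from its median: at least four in five of the counted steps stay within that margin); neither margin says how accurate a reaction energy is at this level: each measures the spread of the correction; the class's margin, 0.5 kcal/mol, is more than half of its median correction's 0.6 kcal/mol: the class's rule tells the sign of the correction rather than its size. On this step the rule by the count of molecules adds nothing: -14.8 kcal/mol against -15.0 kcal/mol computed, 0.2 kcal/mol apart, inside the count's margin of 1.9 kcal/mol. By the class's median, -14.8 kcal/mol less 0.6 kcal/mol, the estimate for this step is -15.4 kcal/mol: a gap of 0.4 kcal/mol to the computed -15.0 kcal/mol, inside the class's margin of 0.5 kcal/mol; the nearer estimate is the one by the count of molecules.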